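`COc1ccc([CH:3]=[N+:8]([O-])[O-])cc1.[CH2:4]=[O:9]`

One bond has to be made, C3-C4; here is the drawing to check it against: `COc1ccc([CH:3]=[N+:8]([O-])[O-])cc1.[CH2:4]=[O:9]>>COc1ccc([C@@H:3]([N+:8](=O)[O-])[CH2:4][O-:9])cc1`. As drawn, from left to right, this step is an addition of a nitronate to an aldehyde, the carbon-carbon step of the Henry reaction.

I take nothing on trust, so go through that drawing atom by atom. C3 carries one hydrogen and a benzene ring, and that ring has a methoxy group at the position opposite C3. On the left, C3 is double-bonded to N8. N8 has a positive formal charge and holds two oxygens, each with a negative one. This partner is an anion. The other partner has C4, with two hydrogens, double-bonded to O9, and it carries no formal charge. On the right, C3 keeps its ring and its hydrogen and is joined to both N8 and C4. C4 is joined to O9, and O9 now bears a negative formal charge. N8 keeps its positive formal charge, with one oxygen double-bonded to it and one negative. C3-N8 drops to a single bond. C4-O9 drops to a single bond.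

That much the structures tell; what the change costs and where the transition state lies they leave open. Those answers need a calculation. Its terms: unless something else is named, an energy here is an electronic energy at B3LYP-D3(BJ)/ma-def2-SVP (with p functions on hydrogen) in a conductor-like polarizable continuum model of dimethyl sulfoxide, and a barrier is counted from the complex of the two partners; the geometries were optimised in that medium too. Bond orders are Wiberg bond orders in the IAO basis and charges are IAO charges.

How far apart do C3 and C4 stand at the opening of the stretch where bonds change? In the calculation, 3% into the stretch of the path in which the bonds change, the electronic energy at B3LYP-D3(BJ)/ma-def2-SVP (with p functions on hydrogen) in a conductor-like polarizable continuum model of dimethyl sulfoxide stands at 0.8 kcal/mol above the complex of the two partners; C3-C4 is 2.56 Å long (bond order 0.10). At what point has C3-C4 come to the middle of its change? C3-C4 is half changed at 65% of the stretch of the path in which the bonds change. And the transition state, where does it lie? The transition state comes at 69% of that stretch. Is that early, central or late? Judged by how far the bond change has come at the transition state, 56% (under 40% early, over 60% late), the transition state is central; the per cent of the stretch says where it lies on the way, which is another measure.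

How high is the pass? The calculation finds a barrier in electronic energy above the complex of the two partners at B3LYP-D3(BJ)/ma-def2-SVP (with p functions on hydrogen) in a conductor-like polarizable continuum model of dimethyl sulfoxide that comes to 4.5 kcal/mol. A sceptic wants a second figure right beside it, and the calculation supplies a barrier in electronic energy above the complex of the two partners at ωB97M-V/def2-TZVP//B3LYP-D3(BJ)/ma-def2-SVP (with p functions on hydrogen) in a conductor-like polarizable continuum model of dimethyl sulfoxide that comes to 4.7 kcal/mol.

What remains of the gap between C3 and C4 on the far side of the transition state? On the computed path, 98% into the stretch of the path in which the bonds change, the electronic energy at B3LYP-D3(BJ)/ma-def2-SVP (with p functions on hydrogen) in a conductor-like polarizable continuum model of dimethyl sulfoxide stands at 2.7 kcal/mol above the complex of the two partners; C3-C4 is 1.66 Å long (bond order 0.78). For the step as a whole, the calculation arrives at a reaction energy of 2.0 kcal/mol in electronic energy between the minima at the two ends of the path at B3LYP-D3(BJ)/ma-def2-SVP (with p functions on hydrogen) in a conductor-like polarizable continuum model of dimethyl sulfoxide.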